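`O=[C:3]1[CH:4]=[C:1](F)[C@@H:8]1F`

The reactant is a four-membered ring with a carbonyl group in it. The carbonyl carbon is C3, and its two neighbours are C4 and C8. C4 carries a hydrogen and is joined by the drawn double bond to C1, which carries a fluorine. C8 carries a hydrogen and the second fluorine, and it closes the ring by its bonds to C1 and C3. Each fluorine therefore sits on a reacting atom, and the carbon bearing the second one stands directly next to the carbonyl carbon.

The step as drawn is `O=[C:3]1[CH:4]=[C:1](F)[C@@H:8]1F>>O=[C:3]=[CH:4]/[C:1](F)=[CH:8]\F`. The step drawn here, read from left to right, is an electrocyclic ring opening of a cyclobutenone to a vinylketene.

Setting the two sides against each other gives the changes in bonding. The ring bond C3-C8 breaks. C3-C4 rises to a double bond, and on the right-hand side C3 stands doubly bonded to both oxygen and C4. C1-C8 rises to a double bond. C4-C1 drops to a single bond. One bond is lost outright and none forms between atoms that were apart; the other three bonds in play change their order. The four ring carbons end as an open chain in the sequence C3, C4, C1, C8. Every hydrogen and fluorine stays on its carbon, and the carbon-oxygen double bond is drawn on both sides. The two fluorines now stand on the two carbons of the new double bond C1-C8.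

The structures leave several questions open. In how many stages does the path run? Where along the stretch in which the bonds change does the transition state lie? How high is it? How much of the bond C3-C8 remains on either side of it? And how do the two minima stand relative to each other?

Turning to the calculation, the level is B3LYP-D3(BJ)/def2-SVP in the gas phase and the energies are given in electronic energy, unless something else is named; a barrier is counted from the minimum at the reactant end of the path. For the bonds, the bond orders are of Wiberg's kind, in the IAO basis.

Along the path, the bond to look at is the ring bond C3-C8, between the carbonyl carbon and the carbon bearing hydrogen and fluorine. In the calculation, at 24% of the stretch of the path in which the bonds change the electronic energy at B3LYP-D3(BJ)/def2-SVP in the gas phase is 20.6 kcal/mol above the minimum at the reactant end of the path, with C3-C8 at 1.85 Å (bond order 0.69). Next on the path, C3-C8 reaches half of its change at 47% of the stretch of the path in which the bonds change.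

The overall shape comes into view here: the path runs in one stage. The top of the path is the next place to look. The transition state comes at 54% of the stretch of the path in which the bonds change, and judged by how far the bond changes have come, the transition state is central. For its height, the calculation finds a barrier in electronic energy above the minimum at the reactant end of the path at B3LYP-D3(BJ)/def2-SVP in the gas phase that comes to 29.6 kcal/mol. Beside it stands a barrier in electronic energy above the minimum at the reactant end of the path at ωB97M-V/def2-TZVP//B3LYP-D3(BJ)/def2-SVP in the gas phase that comes to 33.5 kcal/mol.

On the product side of the saddle point, the distance between C3 and C8 is again what there is to look at. At 96% of the stretch of the path in which the bonds change the electronic energy at B3LYP-D3(BJ)/def2-SVP in the gas phase is 17.2 kcal/mol above the minimum at the reactant end of the path, with C3-C8 at 2.48 Å (bond order 0.11). The point at 96% of that stretch is not the path's end: its energy stands 21.0 kcal/mol above the minimum at the product end of the path. The calculation gives a reaction energy of -3.8 kcal/mol in electronic energy between the minima at the two ends of the path at B3LYP-D3(BJ)/def2-SVP in the gas phase.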